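Student: Which bonds change when this alkyne meets this sulfenic acid, and how should I read the numbers for the step?

Tutor: Take the drawing as it stands: `CC(C)(C=O)[C:1]#[CH:4].C[S:9][OH:2]>>CC(C)(C=O)[C:1](=[CH2:4])[S@@:9](C)=[O:2]`. On the left is the alkyne `[CH:4]#[C:1]C(C)(C)C=O`. Its terminal carbon C4 carries one hydrogen, and C1 carries a quaternary carbon bearing two methyl groups and an aldehyde group. Beside it is the sulfenic acid `C[S:9][OH:2]`, with a methyl group on S9 and H2 on O2. On the right stands a single molecule, `C=C([S@@](C)=O)C(C)(C)C=O`. The step drawn here, read from left to right, is a syn addition of a sulfenic acid to an alkyne over five centres, giving the vinyl sulfoxide.

The five centres are C1, C4, H2, O2 and S9. Two bonds form, C4-H2 and C1-S9, and one breaks, O2-H2. C4-C1, a triple bond on the left, is a double bond on the right. In the product, C4 is a methylene end that holds the former H2 and its original hydrogen, and the new bond to S9 sits on C1, the carbon that bears the quaternary centre. O2 is left with no hydrogen. The sulfur-oxygen bond is drawn single on the left and double on the right, and S9 carries a defined configuration in the product.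

The geometries, the harmonic frequencies and the energies all come from one level, B3LYP-D3(BJ)/def2-SVP in the gas phase; the class is one in which two molecules become one; a reaction energy here is the product side's energy less the reactant side's, taken between the separate, relaxed molecules of the two sides; 298.15 K, every species an ideal gas at 1 atm. In electronic energy the reaction energy is -28.3 kcal/mol, in free energy -11.3 kcal/mol: this step's correction comes to +17.0 kcal/mol. By itself the entropy term is +15.0 kcal/mol: of two molecules' translation and rotation only one molecule's is left in the product; the rest of the correction, +2.0 kcal/mol, is zero-point energy and thermal enthalpy. Across all classes, over 22,021 computed steps in which two molecules become one (none larger than 28 non-hydrogen atoms), the corrections have their median at +18.1 kcal/mol; +16.1 kcal/mol to +19.7 kcal/mol holds four in five; where no class is known, add 18.1 kcal/mol to the electronic reaction energy and keep a margin of 2.0 kcal/mol. That margin comes from the classes counted, most of them cycloadditions, and does not hold for every class: many steps that join two molecules add only about 15 kcal/mol. In this one class 289 steps are counted: median correction +15.2 kcal/mol, four fifths of them between +14.0 kcal/mol and +16.5 kcal/mol; this step's own correction lies over that range. The reaction energy in free energy of a further step of this class is estimated by its electronic reaction energy plus 15.2 kcal/mol, the margin being 1.3 kcal/mol, as far as that range reaches from the median; the two margins come from how far the corrections scatter; the error of the level itself is in neither. For this step the coarser estimate is -10.2 kcal/mol, the computed value -11.3 kcal/mol: 1.1 kcal/mol away, inside the coarser rule's margin of 2.0 kcal/mol. With the class's median instead, -28.3 kcal/mol plus 15.2 kcal/mol makes -13.1 kcal/mol, 1.8 kcal/mol away from the computed -11.3 kcal/mol, outside the class's margin of 1.3 kcal/mol; on this step the rule by the count of molecules is the closer of the two.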